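Let us start with the bonds and put the step on the board: `N#Cc1cccc([C:1]#[N+:6][N-:8][C:3](C(F)(F)F)=[CH2:2])c1>>N#Cc1cccc([C:1]2=[N:6][N:8]=[C:3](C(F)(F)F)[CH2:2]2)c1`. C1 carries the aryl ring with its cyano group, C3 carries the trifluoromethyl group, and C2 is the methylene end. One bond forms as drawn, C1-C2. C1-N6 drops to a double bond, C3-C2 drops to a single bond, and N8-C3 rises to a double bond. The formal charges on N6 and N8 are gone on the right-hand side, and the product has a five-membered ring. The step drawn here, read from left to right, is a 1,5-electrocyclisation of an N-vinyl nitrile imine.

Now the questions for the board. How high is the saddle point on this path? And which number do we mean by "the barrier", once we change the kind of energy or the level on one and the same set of geometries? We need a convention before we write anything down: unless the sentence names something else, read every energy as electronic energy at ωB97M-V/def2-TZVP on geometries from B3LYP-D3(BJ)/def2-SVP in the gas phase and every barrier as measured from the reactant at its lowest located minimum. We begin with the bare electronic energy, and for this the calculation gives a 15.0 kcal/mol barrier at ωB97M-V/def2-TZVP//B3LYP-D3(BJ)/def2-SVP in the gas phase, in electronic energy, above the reactant at its lowest located minimum.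

Let us walk along the kinds of energy, one at a time. Zero-point energy is the next term on the board, and with it we write a 14.4 kcal/mol barrier at ωB97M-V/def2-TZVP//B3LYP-D3(BJ)/def2-SVP in the gas phase, in electronic energy with zero-point energy, above the reactant at its lowest located minimum. In enthalpy we have a 13.7 kcal/mol barrier at ωB97M-V/def2-TZVP//B3LYP-D3(BJ)/def2-SVP in the gas phase, in enthalpy, above the reactant at its lowest located minimum. We can also look at that step on the geometry's own level: going from electronic energy to enthalpy at B3LYP-D3(BJ)/def2-SVP in the gas phase lowers the barrier, counted from the reactant at its lowest located minimum, by 1.3 kcal/mol. Free energy comes next, and the harmonic treatment yields a 15.5 kcal/mol barrier at ωB97M-V/def2-TZVP//B3LYP-D3(BJ)/def2-SVP in the gas phase, in free energy (harmonic, 1 atm), above the reactant at its lowest located minimum. With the low modes treated after Grimme, we write a 15.0 kcal/mol barrier at ωB97M-V/def2-TZVP//B3LYP-D3(BJ)/def2-SVP in the gas phase, in free energy (low modes after Grimme, 1 atm), above the reactant at its lowest located minimum.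

One choice remains on this line. For a dissolved species, the standard state of a free energy is a fixed reference concentration, taken in place of the fixed reference pressure used for a gas. With that change, the harmonic treatment yields a 15.5 kcal/mol barrier at ωB97M-V/def2-TZVP//B3LYP-D3(BJ)/def2-SVP in the gas phase, in free energy (harmonic, 1 M), above the reactant at its lowest located minimum. The treatment after Grimme yields a 15.0 kcal/mol barrier at ωB97M-V/def2-TZVP//B3LYP-D3(BJ)/def2-SVP in the gas phase, in free energy (low modes after Grimme, 1 M), above the reactant at its lowest located minimum.

Now we leave the kind of energy alone, keep the geometries, and change the method. With the saddle point and the minima on both sides kept as optimised at B3LYP-D3(BJ)/def2-SVP, the barrier in electronic energy above the reactant at its lowest located minimum in the gas phase comes to 19.9 kcal/mol at B3LYP-D3(BJ)/def2-SVP, 20.4 kcal/mol at M06-2X/def2-TZVP, 16.4 kcal/mol at ωB97X-D/6-311+G(d,p), 17.2 kcal/mol at ωB97X-D/def2-TZVP and 15.0 kcal/mol at ωB97M-V/def2-TZVP. Each of these can be set beside the method that made the geometries, so let us take them in turn. Going from B3LYP-D3(BJ)/def2-SVP to M06-2X/def2-TZVP//B3LYP-D3(BJ)/def2-SVP, in electronic energy in the gas phase, moves the barrier, counted from the reactant at its lowest located minimum, by 0.5 kcal/mol: the two values count as about the same. Going from B3LYP-D3(BJ)/def2-SVP to ωB97X-D/6-311+G(d,p)//B3LYP-D3(BJ)/def2-SVP, in electronic energy in the gas phase, lowers the barrier, counted from the reactant at its lowest located minimum, by 3.5 kcal/mol. Going from B3LYP-D3(BJ)/def2-SVP to ωB97X-D/def2-TZVP//B3LYP-D3(BJ)/def2-SVP, in electronic energy in the gas phase, lowers the barrier, counted from the reactant at its lowest located minimum, by 2.7 kcal/mol.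

Where does the step lead, once the ring is closed? The step has a -37.5 kcal/mol reaction energy at B3LYP-D3(BJ)/def2-SVP in the gas phase, in electronic energy, between the minima at the two ends of the path. It also has a -49.0 kcal/mol reaction energy at ωB97M-V/def2-TZVP//B3LYP-D3(BJ)/def2-SVP in the gas phase, in electronic energy, between the minima at the two ends of the path.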